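Which bonds change in the step `[H]/[C-:8]=[N+:2](\N)C(=C)C.C=[CH2:4]>>C=C(C)[N:2](N)[CH2:8][CH:4]=C`, and what does the calculation give for its barrier and for a next step of its class?

C8-H4 and C8-C4 have to form, C4-H4 has to break, and C8-N2 drops to a single bond. Steps of two public data sets, computed anew, with the same pattern of forming, breaking and order-changing bonds between the same elements make up its class.

One reactant, `[H]/[C-:8]=[N+:2](\N)C(=C)C`, is an open chain of carbon and nitrogen atoms with no ring. Its C8 carries one hydrogen and a formal negative charge, and a double bond joins it to N2, which carries a formal positive charge. The two formal charges cancel, and the molecule has no net charge. Besides C8, N2 bears two groups: an amino group and an isopropenyl group, whose carbon attached to N2 holds a methyl group and a methylene end.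

The other reactant is ethene, `C=[CH2:4]`. Its C4 carries H4 and another hydrogen, and a double bond joins C4 to a methylene end. That double bond stands in the product as well.

H4 leaves C4 and arrives at C8, and C4 itself becomes attached to C8 in the same step. The three bonds C8-H4, C8-C4 and C4-H4 run among C8, C4 and H4 alone. At the saddle point these three atoms form a ring, and C8-N2 lies outside it.

In the product, `C=[CH:4][CH2:8][N:2](N)C(=C)C`, C8 bears two hydrogens, one of them the former H4, and is singly bonded to N2 and to C4. The new carbon-carbon bond makes an allyl group on N2, and no formal charge remains on C8 or N2.

Both barriers are electronic energies in the gas phase, counted from the separated molecules, on geometries from B3LYP-D3(BJ)/def2-SVP.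

21.4 kcal/mol at B3LYP/def2-SVP, 17.4 kcal/mol at B3LYP-D3(BJ)/def2-SVP: this step's barrier moves by -4.0 kcal/mol between the two.

Its class, 48 steps computed alike, has a median of -4.5 kcal/mol for that change, with eight of ten from -6.2 kcal/mol to -3.6 kcal/mol: this step lies inside that span.

A next step of this class computed alike: its barrier at B3LYP/def2-SVP plus the class's median, give or take 1.7 kcal/mol, is what to expect at B3LYP-D3(BJ)/def2-SVP: it held in eight of ten or more of these steps.

For this step too the sum came within the allowance: 16.9 kcal/mol, 0.5 kcal/mol from its barrier at B3LYP-D3(BJ)/def2-SVP; taken as it is, the barrier at B3LYP/def2-SVP misses that at B3LYP-D3(BJ)/def2-SVP by 4.0 kcal/mol; this step is itself among the 48 steps counted.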